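In `Clc1cccc(/[CH:2]=[S+:8]/[O-:9])c1.CS[CH:4]=[CH2:1]>>CS[C@H:4]1[C@@H:2](c2cccc(Cl)c2)[S:8][O:9][CH2:1]1`, C2-C4 forms and O9-C1 forms, while C2-S8 drops to a single bond and C4-C1 drops to a single bond. As drawn, from left to right, this step is a 1,3-dipolar cycloaddition of a sulfine (a thiocarbonyl oxide) to an alkene. This sulfine has two forms, and this step starts from the one with the larger group on carbon across from the oxygen; its barrier and reaction energy count from that form alone. The sulfine `[O-:9]/[S+:8]=[CH:2]/c1cccc(Cl)c1` contains a chain of three atoms, C2, S8 and O9, with S8 in the middle. S8 bears a formal positive charge and O9 a formal negative charge. C2 carries one hydrogen and a phenyl ring whose chlorine stands meta to the point of attachment. The alkene `[CH2:1]=[CH:4]SC` has C4 and C1 as its two carbons. C4 carries one hydrogen and a methylthio group, attached through its sulfur, and C1 is a methylene end with two hydrogens. The product `CS[C@@H:4]1[CH2:1][O:9][S:8][C@@H:2]1c1cccc(Cl)c1` carries no formal charge, and its five-membered ring holds S8, O9, C1, C4 and C2 in that order. C2 and C4 are adjacent stereocentres in the product, one bearing the chlorophenyl ring and the other the methylthio group. At the saddle point the reacting atoms form a ring of five atoms, and the transition state is endo. As its zero a barrier has the separated molecules; barriers are told in electronic energy, at B3LYP-D3(BJ)/def2-SVP; no structure was relaxed in a solvent model: each such model acts on the gas-phase geometries as they are. From the gas phase to a conductor-like polarizable continuum model of acetonitrile this step's barrier goes from 5.3 kcal/mol to 8.3 kcal/mol; that makes a shift of +3.0 kcal/mol. With 492 steps of this class counted, the same change of medium shifts the barrier by +2.5 kcal/mol in the median, and by +1.2 kcal/mol to +3.6 kcal/mol in eight of ten; this step belongs to those counted and lies within that span. If a further step of this class is in question, the class's rule gives that step's barrier in the conductor-like model of acetonitrile as the one in the gas phase plus 2.5 kcal/mol; the margin that goes with the estimate is 1.3 kcal/mol, the farthest that the span runs from its median; such a margin leaves the continuum model's own error aside; the margin of this class is larger than half of its median shift (1.3 kcal/mol against 2.5 kcal/mol): in eight of ten counted steps the barrier shifts the same way, by +1.2 kcal/mol at one end and +3.6 kcal/mol at the other. Taking this step as the case, 5.3 kcal/mol plus 2.5 kcal/mol is 7.8 kcal/mol, while the conductor-like model of acetonitrile gives 8.3 kcal/mol, and that leaves 0.5 kcal/mol, inside the margin; with nothing added the gap would be 3.0 kcal/mol. The def2-SVP basis is too small for the bonds of oxidised sulfur. B3LYP-D3(BJ)/def2-SVP puts this step's gas-phase barrier too low: on the same geometries ωB97M-V/def2-TZVP gives 17.7 kcal/mol.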